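Notes to self on `c1ccc([C:1]#[N+:2][S-:3])cc1.c1csc([C:6]#[CH:8])c1>>c1ccc(-[c:1]2[n:2][s:3][cH:8][c:6]2-c2cccs2)cc1`. Bonds to make: C1-C6 and S3-C8. Nothing has to break outright: the two triple bonds, C1-N2 and C6-C8, stay as bonds between the same atoms, each now inside the new ring. On the left, C1 carries the phenyl group, N2 the formal plus charge and S3 the formal minus charge. In the other molecule, C6 carries the thiophene ring and C8 the terminal hydrogen. The product ring has five atoms, running C1, N2, S3, C8, C6. The phenyl group and the thiophene ring end up on neighbouring ring carbons, C1 and C6.

The step drawn here, read from left to right, is a 1,3-dipolar cycloaddition of a nitrile sulfide to an alkyne.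

The saddle point and the minima on both sides were optimised at B3LYP-D3(BJ)/def2-SVP in the gas phase; every other level here is a single point on those structures. How high is the barrier for joining these two molecules? How far does the number differ from level to level on those structures? What does a swap of basis set do, and what does a swap of functional do?

Here the level is B3LYP-D3(BJ)/def2-SVP in the gas phase, energies are told in electronic energy and a barrier is measured from the separated molecules, save where something else is named.

The climb to the saddle point comes out as a 6.4 kcal/mol barrier at B3LYP-D3(BJ)/def2-SVP in the gas phase, in electronic energy, above the separated molecules. Swapping the basis set alone, on the same geometries, the calculation returns a 6.8 kcal/mol barrier at B3LYP-D3(BJ)/6-31G(d)//B3LYP-D3(BJ)/def2-SVP in the gas phase, in electronic energy, above the separated molecules. Swapping the functional while the basis set stays, on the same geometries, the calculation returns a 10.3 kcal/mol barrier at ωB97X-D/def2-SVP//B3LYP-D3(BJ)/def2-SVP in the gas phase, in electronic energy, above the separated molecules.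

Now the other end of the step, the product against the two starting molecules. The calculation puts the reaction at a -76.9 kcal/mol reaction energy at B3LYP-D3(BJ)/def2-SVP in the gas phase, in electronic energy, between the separate, relaxed molecules of the two sides. The basis-set swap gives a -77.6 kcal/mol reaction energy at B3LYP-D3(BJ)/6-31G(d)//B3LYP-D3(BJ)/def2-SVP in the gas phase, in electronic energy, between the separate, relaxed molecules of the two sides. The functional swap gives a -84.1 kcal/mol reaction energy at ωB97X-D/def2-SVP//B3LYP-D3(BJ)/def2-SVP in the gas phase, in electronic energy, between the separate, relaxed molecules of the two sides.

Back to the barrier, this time as differences between levels. What does the basis-set swap do to it? Set against B3LYP-D3(BJ)/def2-SVP, B3LYP-D3(BJ)/6-31G(d)//B3LYP-D3(BJ)/def2-SVP moves the barrier, counted from the separated molecules, by 0.4 kcal/mol: the two values count as about the same; both barriers are in electronic energy in the gas phase. And the functional swap? Set against B3LYP-D3(BJ)/def2-SVP, ωB97X-D/def2-SVP//B3LYP-D3(BJ)/def2-SVP raises the barrier, counted from the separated molecules, by 3.9 kcal/mol; both barriers are in electronic energy in the gas phase.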